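In `c1(-c2ccc(cc2)C(=O)NCC2CC2)c(ccc(N(C[CH:8]=[CH2:1])C(c2cocc2)=O)[c:4]1)Cl>>c1c(ccc(c1)-c1[c:4]2c(ccc1Cl)N(C[CH:8][CH2:1]2)C(=O)c1cocc1)C(=O)NCC1CC1`, C4 is the radical carbon of the chlorinated benzene ring. One ring neighbour of C4 carries the amide nitrogen, and the other carries the second aryl ring with its cyclopropylmethyl amide. The nitrogen bears the furan carbonyl group and the allyl group, whose alkene is C8=C1. C1 is the terminal methylene.

Which bonds change? C1-C4 forms and C1-C8 becomes a single bond, so the radical centre in the product is C8. The step is an attack of an aryl radical on an allyl group that closes a six-membered ring.

What should the step cost? The forecaster reasoned that an aryl radical would be very reactive and that addition to a terminal alkene carbon would be intrinsically easy. It reasoned that the cost would come from geometry, since the tether of nitrogen and one methylene should have to bend to bring C1 to C4. Freezing the rotors of the tether should add a further cost in free energy. The forecaster expected an early transition state and a long forming C1-C4 bond there.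

How long is the forming bond at the saddle point? The optimised structure shows C1-C4 at 2.35 Å at the saddle point and C1-C8 at 1.34 Å at the saddle. The forecast of 2.31 Å for C1-C4 was 0.04 Å too short. For comparison, the alkene of the reactant shows C1-C8 of length 1.32 Å at the reactant end. The product has a C1-C4 separation of 1.51 Å in the path's last minimum and C1-C8 at 1.49 Å at the end of the path.

What is the barrier? On energies, values are gas-phase free energy (298 K, 1 atm, Grimme's treatment of low modes), counted from the starting minimum. A neural network potential named OrbMol v2 gave energies and structures. For this ring closure the calculation shows a 3.4 kcal/mol barrier. The blind forecast of 8.0 kcal/mol for the barrier ended up 4.6 kcal/mol too high. The path began from one starting conformer.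

Where does the step finish? The two sides of the step are separated by a -39.0 kcal/mol reaction energy, between the path's two minima. The potential aims to copy ωB97M-V with def2-TZVPD.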